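Bonds to track by atom label, in the reaction as drawn: `CCC/[C:9](C)=[S+:7]/[O-:3].c1cc([C:5]#[CH:4])co1>>CCC[C@:9]1(C)[S:7][O:3][CH:4]=[C:5]1c1ccoc1`. The step drawn here, read from left to right, is a 1,3-dipolar cycloaddition of a sulfine (a thiocarbonyl oxide) to an alkyne.

Two bonds form, C9-C5 and O3-C4. The pairing has to be read from the labels with care: C9 goes to the alkyne carbon that bears the furan ring, and O3 goes to the terminal alkyne carbon. The reverse pairing, C9 with C4 and O3 with C5, is a different product and is a different step from the one drawn here.

The sulfine supplies three atoms in a row: C9, S7 and O3. C9 bears a methyl group and a straight propyl group, has no hydrogen, and is double-bonded to S7. S7 bears a formal positive charge and is singly bonded to O3, which bears a formal negative charge. These two formal charges cancel, and the molecule is neutral overall.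

The alkyne supplies two atoms: C5 and C4, joined by a triple bond. C4 is the terminal carbon and bears one hydrogen. C5 bears the furan ring, attached through a ring carbon that is not bonded to the ring oxygen. No bond of the furan ring changes as drawn.

C9-S7 drops to a single bond. C5-C4 goes from a triple bond to a double bond.

The product has a new five-membered ring made of C9, S7, O3, C4 and C5, and the formal charges on S7 and O3 are gone. C9 is now a stereocentre with four different partners: methyl, propyl, S7 and C5. It is drawn with one defined configuration. C4 bears O3 and its hydrogen, and C5 bears C9 and the furan ring.

B3LYP-D3(BJ)/def2-SVP for energies, geometries and harmonic frequencies alike, ideal gases at 298.15 K and 1 atm each; in this class two molecules meet at the saddle point, and barriers count from the separated molecules. The Gibbs free energy of activation is the electronic barrier plus the changes in zero-point energy and thermal enthalpy, plus the entropy term, which is minus the temperature times the change in entropy. This reaction's barrier: 13.9 kcal/mol in electronic energy, 28.4 kcal/mol in free energy; the correction is +14.5 kcal/mol. By itself the entropy term is +14.2 kcal/mol: two molecules that moved freely are one unit at the saddle point, and that motion is now vibration. 615 reactions counted for the class: a median correction of +13.8 kcal/mol, four in five between +12.6 kcal/mol and +15.3 kcal/mol; here it lies inside that range. For a further reaction of the class: its electronic barrier plus 13.8 kcal/mol, margin 1.5 kcal/mol: enough in at least four of five counted reactions. For this reaction the sum is 27.7 kcal/mol, the computed barrier 28.4 kcal/mol: a gap of 0.7 kcal/mol, inside the margin. The def2-SVP basis is too small for the bonds of oxidised sulfur. On the same geometries the more reliable ωB97M-V/def2-TZVP gives this step an electronic barrier of 24.7 kcal/mol.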